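Question: how does one molecule of water add across the nitroso group of `C=CC(C)(C)[N:2]=[O:6]`, and what does the path look like from the reactant end to the product end?

Start with the drawn structures. N2 is doubly bonded to O6 and singly bonded to a carbon that carries two methyl groups and a vinyl group. That carbon has four carbon or nitrogen neighbours and no hydrogen, so the vinyl double bond is separated from the nitroso group by a saturated centre. The partner is water, `[OH2:5]`, whose O5 bears H5. In the product `C=CC(C)(C)[N:2]([OH:6])[OH:5]` the nitrogen carries two hydroxyl groups. Reading reactant against product, N2-O5 forms, O6-H5 forms, and O5-H5 breaks. N2-O6 drops to a single bond. The four reacting atoms N2, O5, H5 and O6 close a ring of four atoms at the transition state.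

What would one expect from these structures alone? The forecaster reasoned that a lone water molecule must pass its proton across a four-membered ring, and it reasoned that such a bent transfer should be costly. The forecaster thought that the substituted carbon on nitrogen would get in the way of the incoming water, and that its alkyl character should make the nitrogen somewhat poorer as a target. The vinyl group was expected to matter little. On the sequence, the forecaster argued that the oxygen lone pair of water should engage the nitrogen while the proton stays with its own oxygen. It reasoned that the nitroso oxygen would pull the proton across only once negative charge had built up on it. The forecaster pictured the proton about midway at the top of the climb, so the transition state was expected to be central. The forecaster assumed that one cyclic transition state couples all changes, so the path should run in a single stage.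

Now the path itself. Two conventions are needed: barriers are counted from the complex of the two partners; unless something else is named they are given in electronic energy, in the gas phase, at B3LYP-D3(BJ)/def2-SVP, and the bond orders are of Wiberg's kind, in the IAO basis.

Look at the reactant end of the stretch, where the question is how the water stands relative to the nitroso group: at 2% of the stretch of the path in which the bonds change the electronic energy at B3LYP-D3(BJ)/def2-SVP in the gas phase is 14.5 kcal/mol above the complex of the two partners, with N2-O5 at 2.15 Å (bond order 0.11), O6-H5 at 2.01 Å (0.03), O5-H5 at 0.97 Å (0.85).

The next thing to look at is the top of the profile, and there above all the position of H5 between its two oxygen atoms. The calculation gives that at 58% of that stretch the energy is 52.3 kcal/mol, with N2-O5 at 1.81 Å (bond order 0.62), O6-H5 at 1.21 Å (0.44), O5-H5 at 1.26 Å (0.42). This point is the saddle point, and for the climb the calculation gives a 52.3 kcal/mol barrier in electronic energy above the complex of the two partners at B3LYP-D3(BJ)/def2-SVP in the gas phase. Beside it stands a 54.8 kcal/mol barrier in electronic energy above the complex of the two partners at ωB97M-V/def2-TZVP//B3LYP-D3(BJ)/def2-SVP in the gas phase. On the height: the blind forecast of 38.0 kcal/mol for the barrier in electronic energy above the complex of the two partners at B3LYP-D3(BJ)/def2-SVP in the gas phase came out 14.3 kcal/mol too low.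

Where does the transition state lie among the bond changes? On its position: the blind forecast that the transition state would be central holds: judged by how far the bond changes have come, the transition state is central.

Do the bonds change in separate episodes? On the shape of the path: the forecast that the path would run in one stage holds: along the path the bonds change in one stage.

Which of the two new bonds changes sooner? On the sequence: the forecast that N2-O5 would change before O6-H5 along the path has the numbers leaning in its favour: the bond orders put N2-O5 ahead, though the lead is not wide enough on every measure for a firm call.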